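`C/[N+:8]([CH2-:1])=[CH:2]/C.CO[CH:3]=[CH2:7]>>CO[C@@H:3]1[CH2:1][N:8](C)[C@@H:2](C)[CH2:7]1`

`C/[N+:8]([CH2-:1])=[CH:2]/C.C[CH:3]=[CH2:7]>>C[N:8]1[CH2:1][C@H:3](C)[CH2:7][C@H:2]1C`

The two reactions shown share their class: either one, taken from left to right as drawn, is a 1,3-dipolar cycloaddition of an azomethine ylide to an alkene.

Both reactions start from the same azomethine ylide: C1 is a methylene end with the negative charge, and N8 carries the positive charge and a methyl group. N8 is double-bonded to C2, which holds a methyl group of its own. The second molecule on the left-hand side is an alkene, with C7 a methylene end double-bonded to C3. The right-hand side of each reaction is one neutral molecule with a five-membered ring made of N8, C1, C3, C7 and C2. It has two bonds that the left-hand side lacks: C2-C7 and C1-C3 are new bonds. C2-N8 drops to a single bond, and C7-C3 drops to a single bond. The charges on C1 and N8 are gone. The one group that changes is the group on C3: methoxy, bound through its oxygen, in the methoxy member, and methyl in the methyl member. On both sides of each reaction it sits directly on C3, an atom whose bonds change.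

Lower means further towards the negative; at 1.0 kcal/mol or less apart, two reaction energies are too close to call; the four numbers rest on the structures optimised at B3LYP-D3(BJ)/def2-SVP; either member's reaction energy is a difference between the separate, relaxed molecules of the two sides: right-hand side less left-hand side; the reaction energies compared are electronic ones, for the gas phase.

The methoxy member has a reaction energy of -62.7 kcal/mol at B3LYP-D3(BJ)/def2-SVP, the methyl member one of -66.6 kcal/mol, so that the methyl member lies 3.9 kcal/mol lower.

For the reaction energy at ωB97M-V/def2-TZVP the calculation returns -68.1 kcal/mol for the methoxy member and -71.1 kcal/mol for the methyl member; the difference comes to 3.0 kcal/mol, and the lower value belongs to the methyl member.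

On paper, the methyl member's reaction forwards and the methoxy member's backwards add up to an exchange, whose energy is the methyl member's reaction energy less the methoxy member's.

The step from B3LYP-D3(BJ)/def2-SVP to ωB97M-V/def2-TZVP changes the reaction energy of the methoxy member by -5.4 kcal/mol and that of the methyl member by -4.5 kcal/mol; the difference was -3.9 kcal/mol and becomes -3.0 kcal/mol: a change of 0.9 kcal/mol.

The count for this class covers 603 pairs built from 487 reactions: by size, reaction energies shift by 6.5 kcal/mol in the median and differences change by 0.8 kcal/mol; eight in ten differences change by no more than 1.4 kcal/mol; of 488 pairs with a lower member at B3LYP-D3(BJ)/def2-SVP, that member is still the lower at ωB97M-V/def2-TZVP in 442, the other one in 2, and the call is too close in 44; this pair was itself counted for the class.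

Looking ahead to the next pair of this class, no correction is applied: the difference at B3LYP-D3(BJ)/def2-SVP is taken over at ωB97M-V/def2-TZVP, and eight times out of ten that misses by 1.4 kcal/mol or less; in 442 of the 488 ranked pairs the lower member stays the same; single reaction energies are shifted at least twice as much, 6.5 kcal/mol against 0.8 kcal/mol in the median; what is measured is the change of level, not the error of either level.

Carried over unchanged, this pair's difference would be off by 0.9 kcal/mol, within the 1.4 kcal/mol allowed; the methyl member stays the lower member, at B3LYP-D3(BJ)/def2-SVP and at ωB97M-V/def2-TZVP.

How often such an estimate holds was counted on some computed cases of the class; for further cases it may hold less often.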